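`C=C/[CH:1]=[N+:5](/C)[CH2-:7].c1coc(C[C:2]#[CH:8])n1`

Student: Can you walk me along this reaction, from the two partners to the new ring?

Tutor: Gladly, and we start with the ring of atoms in which the bonds change. Five atoms make it up: C1, N5 and C7 belong to one partner, C2 and C8 to the other. Here is the reaction as drawn: `C=C/[CH:1]=[N+:5](/C)[CH2-:7].c1coc(C[C:2]#[CH:8])n1>>C=C[C@@H:1]1[N:5](C)[CH2:7][C:2](Cc2ncco2)=[CH:8]1`.

In the partner on the left, C1 carries a vinyl group and a hydrogen and is drawn double-bonded to N5, which bears a methyl group and the formal positive charge. C7 is a methylene end, joined to N5 and drawn with the formal negative charge. In the partner on the right, C8 is the terminal carbon of a triple bond, and C2, the inner carbon of that triple bond, carries a methylene linker to an oxazole ring. The step drawn here, read from left to right, is a 1,3-dipolar cycloaddition of an azomethine ylide to an alkyne.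

Set the two sides of the arrow against each other. Two bonds form: C1-C8 and C7-C2. C1-N5 drops to a single bond. C8-C2 drops to a double bond, the one double bond of the new ring. On the right of the arrow N5 is neutral, C1 still carries the vinyl group, and the oxazole ring stands unchanged on its linker.

Two conventions come next. For the energies, unless something else is named, barriers are counted from the complex of the two partners and given in electronic energy, in the gas phase, at B3LYP-D3(BJ)/def2-SVP. For the bonds, the charges are IAO charges and the bond orders are of Wiberg's kind, in the IAO basis. The path runs in one stage.

Now look at two pairs of atoms: C1 with C8, and C7 with C2. 1% of the way along the stretch of the path in which the bonds change, the electronic energy at B3LYP-D3(BJ)/def2-SVP in the gas phase lies 3.2 kcal/mol above the complex of the two partners; C1-C8 measures 2.77 Å (bond order 0.06), C7-C2 measures 2.72 Å (0.07).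

Where does the transition state lie? 27% of the stretch of the path in which the bonds change lies before the transition state.

How high does the energy stand at that point? The climb comes out as a 6.5 kcal/mol barrier at B3LYP-D3(BJ)/def2-SVP in the gas phase, in electronic energy, above the complex of the two partners. Beside it stands a 7.0 kcal/mol barrier at ωB97M-V/def2-TZVP//B3LYP-D3(BJ)/def2-SVP in the gas phase, in electronic energy, above the complex of the two partners.

How far have the two forming bonds come at the transition state, counted in bond order? The two forming bonds have made 22% of their change in bond order at the transition state, on average: by that measure (under 40% early, over 60% late) it is early; where it lies on the way, in per cent of the stretch, is another measure.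

Stay with C1-C8 and C7-C2 on the far side of the saddle point. 74% of the way along the stretch of the path in which the bonds change, the electronic energy at B3LYP-D3(BJ)/def2-SVP in the gas phase lies 28.9 kcal/mol below the complex of the two partners; C1-C8 measures 2.01 Å (bond order 0.73), C7-C2 measures 1.72 Å (0.87). At 74% of that stretch the path is not yet at its end: the energy there lies 41.2 kcal/mol above the minimum at the product end of the path. For the whole step the calculation finds a -70.1 kcal/mol reaction energy at B3LYP-D3(BJ)/def2-SVP in the gas phase, in electronic energy, between the minima at the two ends of the path.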